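Notes on a pair, phenyl member then hydrogen member: `c1ccc([C:8]#[N+:4][CH2-:7])cc1.FC(F)(F)C[C:9]#[CH:5]>>FC(F)(F)C[C:9]1=[CH:5][CH2:7][N:4]=[C:8]1c1ccccc1` and `[CH:8]#[N+:4][CH2-:7].FC(F)(F)C[C:9]#[CH:5]>>FC(F)(F)C[C:9]1=[CH:5][CH2:7][N:4]=[CH:8]1`.

Read from left to right, both reactions drawn here are of one class: each is a 1,3-dipolar cycloaddition of a nitrile ylide to an alkyne.

The single change between the two: C8 carries a phenyl ring in the phenyl member and a hydrogen atom in the hydrogen member. Everything else in the drawings is shared. The ylide in each is a three-atom chain of C8, N4 and C7: C8 is triple-bonded to N4, N4 holds the formal positive charge, and C7 is a methylene end with the formal negative charge. The partner in both members is one terminal alkyne: C5 holds a hydrogen, and C9 holds a methylene carbon that is joined to a trifluoromethyl group. Two bonds form in each member, C8-C9 and C7-C5, and no atom leaves. C9-C5 is a triple bond in the alkyne and a double bond in the product. The ylide's carbon-nitrogen triple bond is a double bond in the product. C8 is one end of the new bond C8-C9, so the changed group stands directly on a reacting atom. Each product is a neutral five-membered ring with one nitrogen atom. Going round that ring: N4, C7, C5, C9, C8, with C7 as a ring methylene carbon.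

Two barriers that lie 1.0 kcal/mol or less apart count as too close to call; every barrier below is an electronic energy in the gas phase; the energies at both levels rest on the geometries optimised at B3LYP-D3(BJ)/def2-SVP; the zero of both barriers is the separated molecules.

At B3LYP-D3(BJ)/def2-SVP the barrier is 4.2 kcal/mol for the phenyl member and 5.5 kcal/mol for the hydrogen member, a gap of 1.3 kcal/mol with the phenyl member as the lower.

At B3LYP-D3(BJ)/def2-TZVP the calculation gives 5.6 kcal/mol for the phenyl member and 6.7 kcal/mol for the hydrogen member; the phenyl member's is the lower by 1.1 kcal/mol.

The phenyl member's barrier moves by +1.4 kcal/mol from B3LYP-D3(BJ)/def2-SVP to B3LYP-D3(BJ)/def2-TZVP, the hydrogen member's by +1.2 kcal/mol: the gap (the hydrogen member's barrier less the phenyl member's) goes from +1.3 kcal/mol to +1.1 kcal/mol and so moves by 0.2 kcal/mol.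

Across 136 counted pairs of 153 reactions in this class, a barrier's move has a median size of 1.6 kcal/mol, a gap's move one of 0.3 kcal/mol, and eight of ten gaps move by no more than 0.6 kcal/mol; among the 99 pairs with a called gap at B3LYP-D3(BJ)/def2-SVP the order is the same at B3LYP-D3(BJ)/def2-TZVP for 87, the other way round for none and too close to call for 12; this pair is one of those counted.

If a further pair of this class is in question, take the gap at B3LYP-D3(BJ)/def2-SVP as the estimate of the gap at B3LYP-D3(BJ)/def2-TZVP, usually to within 0.6 kcal/mol; a single barrier is another matter: its median move, 1.6 kcal/mol, is at least twice the gap's, 0.3 kcal/mol; these numbers are on the change of level alone, not on how true either level is.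

Here the gap moves by 0.2 kcal/mol, which is within the allowance of 0.6 kcal/mol; the pair's order holds: the phenyl member has the lower barrier at B3LYP-D3(BJ)/def2-SVP and at B3LYP-D3(BJ)/def2-TZVP.

How often such an estimate holds was counted on some computed cases of the class; for further cases it may hold less often.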